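How high is the barrier for this ring to move? Start with the drawing: `c1c(c(Cl)cc(Nc2c3c(ncn2)sc(NC(=O)/C=C/[CH2:6][N:1]2[CH2:8][CH2:7][CH:3]([CH2:2][CH2:5]2)[F:4])c3)c1)F`. The moving part is the saturated nitrogen ring N1-C5-C2-C3-C7-C8. N1 carries a chain that runs through C6 and an alkene to an amide, and that amide sits on a fused thienopyrimidine bearing an aniline ring with chlorine and fluorine on it. F4 hangs off C3, across the ring from N1. The step is a piperidine ring leaving its chair. In the chair, F4 on C3 is axial and C6 on N1 is equatorial. A neural network potential named OrbMol v2 yielded the energies and geometries.

The forecaster began from the plain carbon ring, reasoning that leaving the chair meant passing through a half-chair-like geometry with several ring torsions eclipsed at once, and that this was the main cost. Swapping a ring carbon for N1 looked likely to soften the torsions near it, as the nitrogen has a single substituent and its lone pair eclipses cheaply, and that trimmed both the barrier and the end point a little. The chain at C6 was taken as a passive bystander, equatorial at the start and able to go pseudo-equatorial in the twist-boat, with the far amide and thienopyrimidine adding only minor relaxation. F4 seemed too small to matter much, as losing its axial spot relieved only minor contacts with the axial hydrogens, and an isoclinal position might ease the end point by a touch. Any stiffening of the torsions at C3 by the electronegative fluorine was judged unimportant. The forecaster therefore settled on a barrier and an end point just under the carbocycle values.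

Now the calculation. From the chair the ring passes to a twist-boat. The scale is gas-phase electronic energy, from the first minimum. The path climbs to a saddle point 10.8 kcal/mol above the start. A single initial conformer underlies the barrier. The guess for the barrier, 10.0 kcal/mol, ended up 0.8 kcal/mol too low. The end lies 6.1 kcal/mol above the start. The forecast of 5.0 kcal/mol for the end minus the start turned out 1.1 kcal/mol too low. The twist-boat sits behind a barrier of 4.7 kcal/mol for the way back.

Geometry along the path goes in the notes too. The ring's puckering amplitude reads 0.60 Å at the saddle, against 0.57 Å in the chair and 0.78 Å in the twist-boat. The total of the bond angles around N1 goes from about 335° in the chair to 336° at the transition state and to about 340° in the twist-boat.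

Last, the caveats. The potential was trained to match ωB97M-V in def2-TZVPD. Whether this chair is the lower of the two was not computed. The step stops short of the opposite chair, which was not calculated.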